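In `C[S:9][O:2][C@H:4](c1cccc(C#N)c1)[C:8]#[CH:1]>>C[S@:9]([CH:1]=[C:8]=[CH:4]c1cccc(C#N)c1)=[O:2]`, a methyl group sits on S9, and S9 is joined by a single bond to O2, which in turn is joined to C4. C4 bears one hydrogen, a phenyl ring with a cyano group in the meta position, and the alkyne carbon C8. C8 is triple-bonded to C1, the terminal alkyne carbon, which carries one hydrogen. The step drawn here, read from left to right, is a [2,3]-sigmatropic rearrangement of a propargylic sulfenate to an allenyl sulfoxide. The molecule on the left, `[CH:1]#[C:8][C@H:4]([O:2][S:9]C)c1cccc(C#N)c1`, is a neutral open chain in which sulfur has two neighbours, the methyl carbon and O2. The molecule on the right, `C[S@@:9](=[O:2])[CH:1]=[C:8]=[CH:4]c1cccc(C#N)c1`, is also neutral, and its sulfur has three neighbours: the methyl carbon, O2 and C1. Its three carbons C1, C8 and C4 make up an allene, with sulfur on C1 and the aryl ring on C4. The new bond is C1-S9, which forms as C4-O2 breaks. As drawn, O2-S9 rises to a double bond and C8-C4 rises to a double bond, while C1-C8 drops from a triple to a double bond. At the transition state, the reacting atoms form a ring of five atoms. The stereocentre drawn at C4 on the left has its counterpart at S9 on the right.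
Electronic energies in the gas phase are used throughout; both levels are run on one set of geometries, from B3LYP-D3(BJ)/def2-SVP; reaction energies are differences between the reactant and the product, each at its lowest located minimum. For this step the calculation gives a reaction energy of 0.8 kcal/mol at B3LYP-D3(BJ)/def2-SVP and of -6.4 kcal/mol at ωB97M-V/def2-TZVP: the reaction energy shifts by -7.2 kcal/mol; so the reaction energy changes sign with the level. Among the 138 steps counted for this class, the same change of level shifts the reaction energy by -7.8 kcal/mol in the median, by -9.1 kcal/mol to -6.7 kcal/mol in eight of ten; this step, not one of those counted, lies inside that span. With a further step of this class in hand, the class's rule gives that step's reaction energy at ωB97M-V/def2-TZVP as the one at B3LYP-D3(BJ)/def2-SVP less 7.8 kcal/mol, allowing 1.3 kcal/mol (how far that span reaches from its median); such a margin covers the move from one level to the other and says nothing of the error left at the second. This step by the rule: 0.8 kcal/mol less 7.8 kcal/mol comes to -7.0 kcal/mol; the value computed at ωB97M-V/def2-TZVP is -6.4 kcal/mol; the two values lie 0.6 kcal/mol apart, inside the margin; without the median shift the two values lie 7.2 kcal/mol apart.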